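The two reactions are, for the bromo member, `Br[C:9](=[CH2:8])[CH:6]=[O:4].C1[CH:7]=[CH:5]1>>Br[C:9]1=[CH:6][O:4][C@H:5]2C[C@H:7]2[CH2:8]1`, and, for the ethyl member, `CC[C:9](=[CH2:8])[CH:6]=[O:4].C1[CH:7]=[CH:5]1>>CC[C:9]1=[CH:6][O:4][C@H:5]2C[C@H:7]2[CH2:8]1`. Each of the two reactions drawn here, read from left to right, is a hetero-Diels-Alder reaction of a heterodiene with an alkene.

The bromo member and the ethyl member share the alkene, cyclopropene, a three-membered ring whose double bond joins C5 and C7. They also share the reacting frame of the heterodiene, an unsaturated aldehyde in which O4 is double-bonded to C6 and C9 is double-bonded to C8. In both reactions two bonds form: C8-C7 and O4-C5. C8-C9 drops to a single bond, C6-O4 drops to a single bond, C7-C5 drops to a single bond, and C9-C6 rises to a double bond. No bond breaks. The one group that differs stands on C9: a bromine atom in the bromo member, an ethyl group in the ethyl member. C9 is an inner carbon of the heterodiene; it forms neither new bond and lies next to C8, which does. Each product is a six-membered ring of O4, C6, C9, C8, C7 and C5, fused at C5 and C7 to the three-membered ring of cyclopropene, with the differing group still on C9.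

Gaps of 1.0 kcal/mol or less are left uncalled; either member's barrier starts from the separated molecules; each structure is the one optimised in the gas phase, with the solvent model added by a single-point calculation; the kind of energy and the level stay the same throughout: electronic energy, at B3LYP-D3(BJ)/def2-SVP. In the gas phase one finds a barrier of 4.4 kcal/mol for the bromo member and of 8.3 kcal/mol for the ethyl member; the gap is 3.9 kcal/mol, and the lower barrier is the bromo member's. In a conductor-like polarizable continuum model of acetonitrile the calculation gives 6.5 kcal/mol for the bromo member and 9.2 kcal/mol for the ethyl member; the gap is 2.7 kcal/mol, and the lower barrier is the bromo member's. The change from the gas phase to the conductor-like model of acetonitrile moves the bromo member's barrier by +2.1 kcal/mol and the ethyl member's by +0.9 kcal/mol; with its sign, as the ethyl member's barrier less the bromo member's, the gap reads +3.9 kcal/mol and then +2.7 kcal/mol: a move of 1.2 kcal/mol. Over 110 counted pairs, made of 138 reactions of this class, a gap moves by 0.5 kcal/mol in the median where a barrier moves by 1.0 kcal/mol (sizes alone), and by 1.3 kcal/mol or less in eight pairs of ten; the order that is called in the gas phase, in 65 pairs, stands in the conductor-like model of acetonitrile in 63, is turned round in none and is too close to call in 2; the count takes in this pair too. With a further pair of the class in view, the gap in the conductor-like model of acetonitrile is usually found within 1.3 kcal/mol of the gap in the gas phase; a barrier by itself moves by 1.0 kcal/mol in the median, at least twice as far as a gap (0.5 kcal/mol); none of these numbers says how accurate the continuum model is. With 1.2 kcal/mol, the move of this pair's gap lies within the allowance of 1.3 kcal/mol; and the order stands: the lower barrier is the bromo member's in the gas phase and in the conductor-like model of acetonitrile.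

How often such an estimate holds was counted on some computed cases of the class; for further cases it may hold less often.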